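Two new bonds have to be made in `C[Si](C)(C)[CH:8]=[C:3]=O.CC(C)=[C:1]=[O:2]>>CC(C)=[C:1]1[C@H:8]([Si](C)(C)C)[C:3](=O)[O:2]1`: C8-C1 and C3-O2. Nothing is cut outright. C8-C3 drops to a single bond, and C1-O2 drops to a single bond; each of them is a double bond on the left of the arrow. One molecule, `C[Si](C)(C)[CH:8]=[C:3]=O`, carries a trimethylsilyl group and one hydrogen on C8, and C3 stands between C8 and the ketene oxygen. The other, `CC(C)=[C:1]=[O:2]`, carries two methyl groups on the carbon next to C1, and O2 is the oxygen on C1. Each new bond therefore joins an atom of one molecule to an atom of the other: carbon to carbon in one case, carbon to oxygen in the other.

The molecule on the right, `CC(C)=[C:1]1[O:2][C:3](=O)[C@H:8]1[Si](C)(C)C`, holds a four-membered ring. Going round it, C1 is bonded to C8, C8 to C3, C3 to O2 and O2 back to C1. C3 keeps its other oxygen as a carbonyl group, C8 keeps the trimethylsilyl group and its hydrogen, and C1 keeps its double bond to the carbon with the two methyl groups.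

As drawn, from left to right, this step is a [2+2] cycloaddition of two ketenes to a 4-alkylidene beta-lactone (the diketene type).

The drawings leave several things open. How high is the barrier on the way to this ring? Where along the path does the transition state lie? Do C8-C1 and C3-O2 change together or one after the other? In how many stages does the path run?

Two conventions apply to everything that comes next. The level is B3LYP-D3(BJ)/def2-SVP in the gas phase and the energies are given in electronic energy, unless something else is named; a barrier is counted from the complex of the two partners. Bond orders are Wiberg bond orders in the IAO basis and charges are IAO charges.

The atoms to look at are the two pairs that are to be bonded, C8 with C1 and C3 with O2. In the calculation, 1% into the stretch of the path in which the bonds change, the electronic energy at B3LYP-D3(BJ)/def2-SVP in the gas phase stands at 11.8 kcal/mol above the complex of the two partners; C8-C1 is 2.49 Å long (bond order 0.09), C3-O2 is 2.82 Å long (0.01).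

Then the saddle point comes into view. The transition state lies at 47% of the stretch of the path in which the bonds change. Judged by how far the bond changes have come, the transition state is early. The climb to the transition state comes out in the calculation as a 23.2 kcal/mol barrier in electronic energy above the complex of the two partners at B3LYP-D3(BJ)/def2-SVP in the gas phase. Right beside it stands a 23.2 kcal/mol barrier in electronic energy above the complex of the two partners at ωB97M-V/def2-TZVP//B3LYP-D3(BJ)/def2-SVP in the gas phase.

Now to the sequence of the two new bonds. Along the path C8-C1 changes before C3-O2. Placed on the path, C8-C1 is half changed at 35% of the stretch of the path in which the bonds change, and C3-O2 is half changed at 72% of that stretch. As for the number of stages, the path runs in one stage.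

The place to look at now is the ring itself, with the pair C3 and O2 and, beside it, the pair C8 and C1. On the computed path, 76% into the stretch of the path in which the bonds change, the electronic energy at B3LYP-D3(BJ)/def2-SVP in the gas phase stands at 7.7 kcal/mol above the complex of the two partners; C8-C1 is 1.51 Å long (bond order 0.96), C3-O2 is 1.89 Å long (0.55).

At 76% of that stretch the path is not yet at its end: the energy there lies 29.6 kcal/mol above the minimum at the product end of the path. The calculation gives a -21.9 kcal/mol reaction energy in electronic energy between the minima at the two ends of the path at B3LYP-D3(BJ)/def2-SVP in the gas phase.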